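The bonds to be made and broken stand in this reaction: `C[C:1]([N+](=O)[O-])=[CH2:7].C[C:3](=[O:4])[O:10][OH:8]>>C[C@:1]1([N+](=O)[O-])[CH2:7][O:8]1.C[C:3]([OH:4])=[O:10]`. You have to make C7-O8, C1-O8 and H8-O4, and you have to break O8-H8 and O8-O10. As drawn, from left to right, this step is an epoxidation of an alkene by a peracid (the Prilezhaev reaction).

Now take the two molecules in turn. What is the alkene here? It is `[CH2:7]=[C:1](C)[N+](=O)[O-]`, with the double bond C7-C1. C1 carries a methyl group and a nitro group, and C7 is a methylene end with two hydrogens. As drawn, the nitro group has a formal positive charge on nitrogen and a formal negative charge on one of its oxygens, and the molecule as a whole is neutral. And the peracid? It is `C[C:3](=[O:4])[O:10][OH:8]`: C3 carries a methyl group, a double bond to O4 and a single bond to O10, O10 is joined to O8, and O8 bears H8.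

What does the alkene take from the peracid? One atom, O8, which ends up bonded to both C1 and C7. It parts from O10 when O8-O10 breaks, and it gives up H8 when O8-H8 breaks. Where does H8 go? To O4, where H8-O4 forms. Three further bonds change their order: C7-C1 drops to a single bond, O10-C3 rises to a double bond, and C3-O4 drops to a single bond.

What is new in the products? From the alkene you get `C[C@:1]1([N+](=O)[O-])[CH2:7][O:8]1`, with a three-membered ring of C1, C7 and O8, and C1 bears the ring oxygen beside its methyl and nitro groups. From the peracid you get the carboxylic acid `C[C:3](=[O:10])[OH:4]`, in which O4 bears the former H8.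

The geometries come from B3LYP-D3(BJ)/def2-SVP; the barriers, electronic energies in the gas phase, count from the separated molecules. The barrier of this step: 16.8 kcal/mol at B3LYP-D3(BJ)/def2-SVP; 19.1 kcal/mol at B3LYP-D3(BJ)/def2-TZVP; the move, +2.3 kcal/mol. Over 149 steps of the class, computed alike, that change has a median of +1.9 kcal/mol; its middle eight tenths run from +0.8 kcal/mol to +3.1 kcal/mol: this step lies inside that span. The barrier at B3LYP-D3(BJ)/def2-SVP with the class's median added came within 1.2 kcal/mol of the barrier at B3LYP-D3(BJ)/def2-TZVP in eight of ten or more of these steps: allow for as much on a next step of the class. For this step too the sum came within the allowance: 18.7 kcal/mol, 0.4 kcal/mol from its barrier at B3LYP-D3(BJ)/def2-TZVP.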